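Question: which bonds change in `FC(F)[C:5]#[N+:3][S-:7].C[C:4](C)=[N:6]CC#N>>C[C:4]1(C)[S:7][N:3]=[C:5](C(F)F)[N:6]1CC#N`, where does the transition state of this step lie, and how high is its barrier?

C5 carries the difluoromethyl group and is drawn with a triple bond to N3. N3 bears the formal positive charge and is bonded to S7, which bears the formal negative charge. On the other molecule, C4 carries two methyl groups and is drawn with a double bond to N6. N6 carries a methylene group, and the cyano group sits on that methylene. Partner A is `FC(F)[C:5]#[N+:3][S-:7]`, which bears N3, C5 and S7, and partner B is `C[C:4](C)=[N:6]CC#N`, which bears C4 and N6. As drawn, from left to right, this step is a 1,3-dipolar cycloaddition of a nitrile sulfide to an imine.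

The product is a five-membered ring. Read around it, the ring runs C4, S7, N3, C5, N6 and back to C4. Two bonds form, C5-N6 and S7-C4, and none breaks. N6-C4 drops to a single bond. C5-N3 is drawn triple on the left and double on the right. The difluoromethyl group stays on C5, the two methyl groups stay on C4, and N6 keeps its substituent.

Three questions about the saddle point are open. Do the two new bonds grow in step, or has one come further? Where does the structure lie between the two ends of the path? Which partner gives up electrons?

The optimised transition state has lengths of 1.99 Å for C5-N6 and 3.24 Å for S7-C4 at the transition state. The path ends with C5-N6 measuring 1.38 Å at the product end of the path and S7-C4 measuring 1.88 Å. The bond orders are of Wiberg's kind, in the IAO basis and the charges are IAO charges, at B3LYP-D3(BJ)/def2-SVP. At the transition state, C5-N6 is further along than S7-C4, because the bond order of C5-N6 at the transition state, 0.34, is larger than that of S7-C4, 0.10. In terms of progress, C5-N6 has covered 29% of the way to its product bond order at the transition state, and S7-C4 has covered 10% of the way to its product bond order. The bonds of the two partners that are drawn as multiple bonds show a C5-N3 bond order of 2.14 and an N6-C4 bond order of 1.70.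

Where does this place the structure on the path? The two forming bonds have made 20% of their change in bond order on average, and the saddle point is early.

Electrons are the next matter. Partner B has given up 0.19 e of charge at the transition state, and partner A has taken up 0.19 e of charge at the transition state.

What does it cost to bend each partner into its shape at the saddle point, and what is returned by their contact? Energies are given in electronic energy at ωB97M-V/def2-TZVP//B3LYP-D3(BJ)/def2-SVP in the gas phase, unless something else is named, and a barrier is counted from the complex of the two partners. The electronic distortion energy of partner A at B3LYP-D3(BJ)/def2-SVP in the gas phase, 11.1 kcal/mol, is larger than that of partner B, 1.2 kcal/mol. Against this cost stands an electronic interaction energy of -18.6 kcal/mol between the two distorted partners at the transition state at B3LYP-D3(BJ)/def2-SVP in the gas phase.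

How high is the barrier? The calculation gives a barrier in electronic energy above the complex of the two partners at ωB97M-V/def2-TZVP//B3LYP-D3(BJ)/def2-SVP in the gas phase that comes to 8.2 kcal/mol.

Where does the step end? The computed path closes at the ring with a reaction energy in electronic energy between the minima at the two ends of the path at ωB97M-V/def2-TZVP//B3LYP-D3(BJ)/def2-SVP in the gas phase that comes to -45.7 kcal/mol.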